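`C[Si:4](C)(C)[C:6](c1cccc(C#N)c1)=[O:7]>>C[Si:4](C)(C)[O:7][C:6]c1cccc(C#N)c1`

`C[Si:4](C)(C)[C:6](C1CCC1)=[O:7]>>C[Si:4](C)(C)[O:7][C:6]C1CCC1`

The two reactions drawn here belong to one class: read from left to right, each is a 1,2-shift of silicon from carbon to oxygen in an acylsilane.

The single change between the two structures is the group on C6: a 3-cyanophenyl group in the 3-cyanophenyl member, a cyclobutyl group in the cyclobutyl member. This group is bonded directly to a reacting atom. In each starting molecule C6 is the carbonyl carbon: it carries a double bond to O7, a single bond to Si4 and a single bond to the changed group. Si4 is the silicon of a trimethylsilyl group. The 3-cyanophenyl group is a benzene ring joined to C6 through one ring carbon, with a cyano group at the meta position of that ring, away from the reacting atoms. The cyclobutyl group is a saturated ring of four carbons. It is joined to C6 through one of those ring carbons. In both reactions Si4-O7 forms and Si4-C6 breaks, and C6-O7 drops to a single bond. The methyl groups on Si4 and the ring in each member stay as drawn. Each product is a siloxycarbene: O7 stands between Si4 and C6, and C6 carries two bonds, one to O7 and one to the changed group, and no hydrogen.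

Gaps of 1.0 kcal/mol or less are left uncalled; the numbers compared are electronic energies in the gas phase; both levels use one set of geometries, optimised at B3LYP-D3(BJ)/def2-SVP; a barrier means, for both members, the height above the reactant at its lowest located minimum. For the 3-cyanophenyl member the barrier at B3LYP/def2-SVP is 34.0 kcal/mol, for the cyclobutyl member it is 35.6 kcal/mol: the 3-cyanophenyl member has the lower barrier, by 1.6 kcal/mol. At B3LYP-D3(BJ)/def2-SVP one finds a barrier of 36.2 kcal/mol for the 3-cyanophenyl member and of 37.2 kcal/mol for the cyclobutyl member: 1.0 kcal/mol apart, and so too close to call. Going from B3LYP/def2-SVP to B3LYP-D3(BJ)/def2-SVP, the barrier of the 3-cyanophenyl member moves by +2.2 kcal/mol, that of the cyclobutyl member by +1.6 kcal/mol; the gap, the cyclobutyl member's barrier less the 3-cyanophenyl member's, goes from +1.6 kcal/mol to +1.0 kcal/mol: a move of 0.6 kcal/mol. Among 98 counted pairs that 80 reactions of the class form, the same change of level moves a barrier by 1.6 kcal/mol in the median and a pair's gap by 0.3 kcal/mol, sizes without sign; eight of ten gaps move by 0.5 kcal/mol or less; where the gap is called at B3LYP/def2-SVP, in 61 pairs, the order holds at B3LYP-D3(BJ)/def2-SVP in 56, turns in none and is too close to call in 5; this pair is among those counted. With a further pair of the class in view, the gap at B3LYP/def2-SVP carries over to B3LYP-D3(BJ)/def2-SVP as it is, within 0.5 kcal/mol in eight cases of ten; against a gap's 0.3 kcal/mol, a barrier's own median move is 1.6 kcal/mol: twice as much or more; these numbers are on the change of level alone, not on how true either level is. For this pair the gap's move is 0.6 kcal/mol: beyond the 0.5 kcal/mol that covers eight cases of ten; and the order that is called at B3LYP/def2-SVP cannot be called at B3LYP-D3(BJ)/def2-SVP.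

How often such an estimate holds was counted on some computed cases of the class; for further cases it may hold less often.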